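All that the forecaster could see were the drawn structures, the bonds that change, the level and the medium; it could see no energy, no length and no charge. The step as drawn is `CC/[CH:7]=[CH:1]/[CH2:3][B:2](Cl)Cl>>CC[C@@H:7]([CH:1]=[CH2:3])[B:2](Cl)Cl`. On the left, C3 is a methylene carbon bearing B2 with its two chlorines, C1 and C7 share the double bond, and C7 carries the ethyl group. On the right, B2 is bonded to C7, which still carries the ethyl group, and C1 and C3 form a terminal double bond. B2-C7 forms and B2-C3 breaks, C1-C7 drops to a single bond and C3-C1 rises to a double bond.

The step drawn here, read from left to right, is a 1,3-borotropic shift of an allylboron compound.

What has to be known? Three things: how high the barrier is, how long the two boron-carbon bonds are at the saddle point, and where along the path that saddle point stands. The forecaster argued that the empty p orbital on boron would make this path accessible, with the allyl pi system donating into it. It reasoned that the lone pairs on chlorine would blunt the Lewis acidity of boron and so raise the barrier. It thought that the inductive pull of the same chlorines would partly compensate. The forecaster judged that the new bond to a secondary carbon would be slightly less favourable for boron. It assumed that a shift of this type would be nearly symmetric by nature, with both boron-carbon distances stretched to a similar degree. The forecaster concluded that the transition state would be central and that the two separations would be nearly equal.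

Is there a single saddle point to speak of, or something more involved? The path has a single stage, and the saddle point has a single imaginary frequency of 336i cm-1.

Now the lengths, beginning with the bond that is leaving. The path takes it from B2-C3 measuring 1.57 Å at the reactant end of the path to B2-C3 measuring 1.85 Å at the transition state. The forecast of 2.20 Å for B2-C3 turned out 0.35 Å too long.

What of the bond that boron is making? The saddle point shows B2-C7 measuring 1.76 Å, and the path ends with B2-C7 measuring 1.57 Å at the product end of the path. The blind forecast of 2.22 Å for B2-C7 at the transition state turned out 0.46 Å too long. Side by side, B2-C3 at the transition state, 1.85 Å, is longer than B2-C7, 1.76 Å.

Lengths alone say little about how far each bond has come on its own scale. For that question the terms have to be fixed: bond orders are Wiberg bond orders in the IAO basis and charges are IAO charges, at B3LYP-D3(BJ)/def2-SVP. The saddle point has B2-C7 with a bond order of 0.64 at the transition state and B2-C3 with a bond order of 0.57. Along the carbon chain it has C3-C1 with a bond order of 1.31 and C1-C7 with a bond order of 1.21. Set against the two ends of the path, B2-C7 has made 65% of its change in bond order, and B2-C3 has made 44% of its change in bond order. B2-C7 is further along than B2-C3 at the transition state. On average the two forming and breaking bonds stand at 55% of their change in bond order at the transition state. The blind forecast that the transition state would be central holds: the saddle point is central.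

Which motion carries the molecule across the saddle point? Of the stretching of the two forming and breaking bonds in the imaginary mode, B2-C3 makes up 64%.

And what happens to the charge on boron and on the carbon it is leaving? Boron shows a charge of 0.20 e on B2 at the reactant end of the path and then a charge of 0.13 e on B2 at the transition state. C3 shows a charge of -0.40 e on C3 at the reactant end of the path and then a charge of -0.31 e on C3 at the transition state.

That leaves the energy, and a height means nothing until its terms are stated. The setting, unless another is named: electronic energy, ωB97M-V/def2-TZVP//B3LYP-D3(BJ)/def2-SVP, the gas phase, with a barrier measured from the reactant at its lowest located minimum. The two ends of the step come first, with the calculation bringing a reaction energy that comes to 2.0 kcal/mol in electronic energy between the reactant and the product, each at its lowest located minimum at ωB97M-V/def2-TZVP//B3LYP-D3(BJ)/def2-SVP in the gas phase.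

What does a continuum around the molecule do to the height? Going from the gas phase to the SMD (solvation model based on density) continuum model of toluene at B3LYP-D3(BJ)/def2-SVP, in electronic energy, lowers the barrier, counted from the reactant at its lowest located minimum, by 1.1 kcal/mol. Likewise, going from the gas phase to the SMD (solvation model based on density) continuum model of acetonitrile at B3LYP-D3(BJ)/def2-SVP, in electronic energy, lowers the barrier, counted from the reactant at its lowest located minimum, by 3.0 kcal/mol.

How much does the height itself hang on the method? With the saddle point and the minima on both sides kept as optimised at B3LYP-D3(BJ)/def2-SVP, the barrier in electronic energy above the reactant at its lowest located minimum in the gas phase comes to 24.2 kcal/mol at B3LYP-D3(BJ)/def2-SVP, 25.3 kcal/mol at B3LYP/6-31G(d), 21.1 kcal/mol at ωB97X-D/def2-SVP, 22.7 kcal/mol at ωB97X-D/def2-TZVP and 21.2 kcal/mol at ωB97M-V/def2-TZVP. The blind forecast of 16.0 kcal/mol for the barrier in electronic energy above the reactant at its lowest located minimum at ωB97M-V/def2-TZVP//B3LYP-D3(BJ)/def2-SVP in the gas phase turned out 5.2 kcal/mol too low.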